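What exactly do I quote when someone asks for the barrier of this ring losing dihydrogen?

Start with the drawing of `COc1cccc([CH:3]2[CH:11]=[CH:10][CH2:1][CH:4]=[CH:7]2)c1`: C3 carries H3 and a methoxyphenyl ring, with the methoxy group meta to the ring junction, while C1 carries H1 and a second hydrogen. The central ring has six atoms and two double bonds. On the way to the products, the C3-H3 and C1-H1 bonds break and the H3-H1 bond forms.

The step drawn here, read from left to right, is a loss of dihydrogen from a cyclohexa-1,4-diene to an arene.

The forecaster reasoned that both hydrogens leave together in one concerted stage. It reasoned that the two carbon-hydrogen bonds would have to be stretched a long way before the forming bond and the new arene ring paid them back. The forecaster expected the aryl ring on C3 to ease the climb through incipient biaryl conjugation. The methoxy group was thought to have little effect. The barrier should then sit a little below that of the unsubstituted parent. For the two sides as a whole, the forecaster reasoned that the new arene ring would be set against the cost of trading two carbon-hydrogen bonds for one dihydrogen molecule. It expected that balance to lean mildly downhill in electronic energy, and it thought the biaryl conjugation of the product would add a little extra.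

What follows is electronic energy at ωB97M-V/def2-TZVP on geometries from B3LYP-D3(BJ)/def2-SVP in the gas phase wherever nothing else is named, with each barrier counted from the reactant at its lowest located minimum.

The calculation gives a barrier of 48.9 kcal/mol in electronic energy above the reactant at its lowest located minimum at ωB97M-V/def2-TZVP//B3LYP-D3(BJ)/def2-SVP in the gas phase. The blind forecast of 46.0 kcal/mol for the barrier in electronic energy above the reactant at its lowest located minimum at ωB97M-V/def2-TZVP//B3LYP-D3(BJ)/def2-SVP in the gas phase came out 2.9 kcal/mol too low. The overall balance of the step comes to a reaction energy of -1.5 kcal/mol in electronic energy between the separate, relaxed molecules of the two sides at ωB97M-V/def2-TZVP//B3LYP-D3(BJ)/def2-SVP in the gas phase. The blind forecast of -4.0 kcal/mol for the reaction energy in electronic energy between the separate, relaxed molecules of the two sides at ωB97M-V/def2-TZVP//B3LYP-D3(BJ)/def2-SVP in the gas phase came out 2.5 kcal/mol too low.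

Now take that bare electronic barrier and move through the kinds of energy. Zero-point energy is the vibrational energy that a molecule keeps even in its lowest state. With this term included, there is a barrier of 43.8 kcal/mol in electronic energy with zero-point energy above the reactant at its lowest located minimum at ωB97M-V/def2-TZVP//B3LYP-D3(BJ)/def2-SVP in the gas phase. Enthalpy comes next, with a barrier of 43.4 kcal/mol in enthalpy above the reactant at its lowest located minimum at ωB97M-V/def2-TZVP//B3LYP-D3(BJ)/def2-SVP in the gas phase. Free energy then brings a barrier of 44.8 kcal/mol in free energy (harmonic, 1 atm) above the reactant at its lowest located minimum at ωB97M-V/def2-TZVP//B3LYP-D3(BJ)/def2-SVP in the gas phase. Handling the low modes after Grimme gives a barrier of 44.4 kcal/mol in free energy (low modes after Grimme, 1 atm) above the reactant at its lowest located minimum at ωB97M-V/def2-TZVP//B3LYP-D3(BJ)/def2-SVP in the gas phase. On changing the standard state, the harmonic treatment shows a barrier of 44.8 kcal/mol in free energy (harmonic, 1 M) above the reactant at its lowest located minimum at ωB97M-V/def2-TZVP//B3LYP-D3(BJ)/def2-SVP in the gas phase, and the low-mode treatment shows a barrier of 44.4 kcal/mol in free energy (low modes after Grimme, 1 M) above the reactant at its lowest located minimum at ωB97M-V/def2-TZVP//B3LYP-D3(BJ)/def2-SVP in the gas phase.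

Next, hold the structures still and change the method. Side by side, keeping the structures of the saddle point and of the minima on both sides as B3LYP-D3(BJ)/def2-SVP gave them, the barrier in electronic energy above the reactant at its lowest located minimum in the gas phase is 45.4 kcal/mol at B3LYP-D3(BJ)/def2-SVP, 49.6 kcal/mol at B3LYP/6-31G(d), 50.2 kcal/mol at ωB97X-D/def2-SVP, 50.3 kcal/mol at ωB97X-D/def2-TZVP and 48.9 kcal/mol at ωB97M-V/def2-TZVP. Taking the methods one at a time, set against B3LYP-D3(BJ)/def2-SVP, B3LYP/6-31G(d)//B3LYP-D3(BJ)/def2-SVP raises the barrier, counted from the reactant at its lowest located minimum, by 4.1 kcal/mol, both in electronic energy in the gas phase. In the same way, set against B3LYP-D3(BJ)/def2-SVP, ωB97X-D/def2-SVP//B3LYP-D3(BJ)/def2-SVP raises the barrier, counted from the reactant at its lowest located minimum, by 4.8 kcal/mol, both in electronic energy in the gas phase. Likewise, set against B3LYP-D3(BJ)/def2-SVP, ωB97X-D/def2-TZVP//B3LYP-D3(BJ)/def2-SVP raises the barrier, counted from the reactant at its lowest located minimum, by 4.9 kcal/mol, both in electronic energy in the gas phase.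

Last comes the medium. For one solvent, going from the gas phase to a conductor-like polarizable continuum model of acetonitrile at B3LYP-D3(BJ)/def2-SVP, in electronic energy, moves the barrier, counted from the reactant at its lowest located minimum, by 0.4 kcal/mol, which counts as about the same, and going from the gas phase to the SMD (solvation model based on density) continuum model of acetonitrile at B3LYP-D3(BJ)/def2-SVP, in electronic energy, moves the barrier, counted from the reactant at its lowest located minimum, by 0.2 kcal/mol, which counts as about the same. For the second solvent, going from the gas phase to a conductor-like polarizable continuum model of toluene at B3LYP-D3(BJ)/def2-SVP, in electronic energy, moves the barrier, counted from the reactant at its lowest located minimum, by 0.2 kcal/mol, which counts as about the same, and going from the gas phase to the SMD (solvation model based on density) continuum model of toluene at B3LYP-D3(BJ)/def2-SVP, in electronic energy, moves the barrier, counted from the reactant at its lowest located minimum, by 0.1 kcal/mol, which counts as about the same.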